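`CC(C)(C)[C+]([CH:7]=[CH2:9])[CH:6]=[CH2:3]`

C9-C3 is the one bond that has to be made, and it joins the two methylene ends of the cation `[CH2:9]=[CH:7][C+]([CH:6]=[CH2:3])C(C)(C)C`. No bond has to break outright. C9-C7 drops to a single bond, and C6-C3 drops to a single bond. The drawn product `CC(C)(C)C1=[CH:6][CH2:3][CH2:9][CH+:7]1` holds a five-membered ring of C3, C9, C7, C6 and the carbon bearing the tert-butyl group. In the drawing, the positive charge has passed from that carbon to C7, and a double bond now links that carbon with C6.

The saddle point of this step and the minima on both sides were optimised at B3LYP-D3(BJ)/def2-SVP in the gas phase, and each further level discussed here is a single point on those geometries. Three questions are open. How high is the saddle point above the cation? What is the energy of the whole step? How far do these two numbers differ from level to level?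

Unless something else is named, an energy here is an electronic energy at B3LYP-D3(BJ)/def2-SVP in the gas phase, and a barrier is counted from the reactant at its lowest located minimum. For the saddle point, the calculation arrives at a barrier of 7.8 kcal/mol in electronic energy above the reactant at its lowest located minimum at B3LYP-D3(BJ)/def2-SVP in the gas phase. The whole step comes out with a reaction energy of -19.5 kcal/mol in electronic energy between the separate, relaxed molecules of the two sides at B3LYP-D3(BJ)/def2-SVP in the gas phase.

The next single points change the basis set alone. The saddle point now carries a barrier of 8.0 kcal/mol in electronic energy above the reactant at its lowest located minimum at B3LYP-D3(BJ)/def2-TZVP//B3LYP-D3(BJ)/def2-SVP in the gas phase. For the whole step there stands a reaction energy of -17.3 kcal/mol in electronic energy between the separate, relaxed molecules of the two sides at B3LYP-D3(BJ)/def2-TZVP//B3LYP-D3(BJ)/def2-SVP in the gas phase. As for the shift, in electronic energy in the gas phase, the change from B3LYP-D3(BJ)/def2-SVP to B3LYP-D3(BJ)/def2-TZVP//B3LYP-D3(BJ)/def2-SVP moves the barrier, counted from the reactant at its lowest located minimum, by 0.2 kcal/mol, which counts as about the same.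

The last single points keep that basis set and change the functional. Here the saddle point carries a barrier of 7.6 kcal/mol in electronic energy above the reactant at its lowest located minimum at M06-2X/def2-TZVP//B3LYP-D3(BJ)/def2-SVP in the gas phase. The whole step now comes out with a reaction energy of -20.3 kcal/mol in electronic energy between the separate, relaxed molecules of the two sides at M06-2X/def2-TZVP//B3LYP-D3(BJ)/def2-SVP in the gas phase. Set beside the geometry's own level, in electronic energy in the gas phase, the change from B3LYP-D3(BJ)/def2-SVP to M06-2X/def2-TZVP//B3LYP-D3(BJ)/def2-SVP moves the barrier, counted from the reactant at its lowest located minimum, by 0.2 kcal/mol, which counts as about the same.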